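In `FC(F)(F)C1CC[C:9](=[O+:2][O-:4])[CH2:8]C1>>FC(F)(F)[C@H]1CC[C:9]([O:2][OH:4])=[CH:8]C1`, the ring carbon C9 carries O2 by a double bond, and O2 in turn carries O4; O2 bears a formal positive charge and O4 a formal negative one. Next to C9 stands C8, a ring methylene carbon, and H8 is one of its two hydrogens. The ring has six members, all of them carbon. The trifluoromethyl group sits on the ring carbon opposite C9, and that carbon is bonded to neither C8 nor C9. The step drawn here, read from left to right, is a 1,4-shift of a hydrogen from the syn alkyl group of a carbonyl oxide to its end oxygen.

On the right-hand side, the former H8 stands on O4, the chain runs from C9 through O2 to O4, and the formal charges are gone. The trifluoromethyl group stays on its ring carbon on both sides of the reaction. The drawing shows one bond to hydrogen that breaks, H8-C8, and one that forms, H8-O4. In the same step, C8-C9 rises to a double bond and C9-O2 drops to a single bond. H8 has to cross from C8 to O4, and these two atoms are linked through C9 and O2.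

Throughout, energies are given in electronic energy at B3LYP-D3(BJ)/def2-SVP in the gas phase and a barrier is counted from the minimum at the reactant end of the path, unless something else is named. In the same way, the charges are IAO charges and the bond orders are of Wiberg's kind, in the IAO basis. The path can now be followed from the reactant end, with H8 and its two partners C8 and O4 as the atoms to watch. Where does the transition state lie? The transition state lies at 41% of the stretch of the path in which the bonds change. The atoms to look at there are H8, C8 and O4: 41% of the way along the stretch of the path in which the bonds change, the electronic energy at B3LYP-D3(BJ)/def2-SVP in the gas phase lies 14.8 kcal/mol above the minimum at the reactant end of the path; H8-O4 measures 1.40 Å (bond order 0.35), H8-C8 measures 1.33 Å (0.52).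

How high is this saddle point? The calculation gives a barrier of 14.8 kcal/mol at B3LYP-D3(BJ)/def2-SVP in the gas phase, in electronic energy, above the minimum at the reactant end of the path. Beside it stands a barrier of 14.4 kcal/mol at ωB97M-V/def2-TZVP//B3LYP-D3(BJ)/def2-SVP in the gas phase, in electronic energy, above the minimum at the reactant end of the path. How much of the change in bond order is done at the transition state? The two forming and breaking bonds have made 41% of their change in bond order at the transition state, on average: by that measure (under 40% early, over 60% late) it is central; where it lies on the way, in per cent of the stretch, is another measure. Along the path the bonds change in one stage.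

Beyond the saddle point, attention stays on H8, C8 and O4: 97% of the way along the stretch of the path in which the bonds change, the electronic energy at B3LYP-D3(BJ)/def2-SVP in the gas phase lies 11.5 kcal/mol below the minimum at the reactant end of the path; H8-O4 measures 0.98 Å (bond order 0.80), H8-C8 measures 2.01 Å (0.05). From the point at 97% of that stretch the energy has 8.1 kcal/mol yet to fall to the minimum at the product end of the path. The step as a whole comes with a -19.6 kcal/mol reaction energy at B3LYP-D3(BJ)/def2-SVP in the gas phase, in electronic energy, between the minima at the two ends of the path.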